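Problem. For the hydrogen shift `COc1[nH]c[n:2][cH:7]1>>COc1[nH][cH+][nH:2][c-:7]1`, treated at B3LYP-D3(BJ)/def2-SVP in the gas phase, what is the barrier as electronic energy, counted from the minimum at the reactant end of the path? How long are the forming and the breaking bond at the transition state?

Solution. The reactant `COc1[nH]c[n:2][cH:7]1` is a neutral five-membered ring in which H7 sits on C7, the ring neighbour of N2. In the product `COc1[nH][cH+][nH:2][c-:7]1` the same hydrogen sits on N2, and C7 is drawn with a negative formal charge. Two bonds change: C7-H7 breaks and N2-H7 forms. C7, N2 and H7 close a ring of three atoms at the saddle point.

From the structures the forecaster expected a costly step. The carbanion at C7 should be poorly stabilised, the product should therefore lie high, and the bridged arrangement should offer poor overlap. With a high-lying product the forecaster expected a late geometry, the breaking bond clearly stretched and the forming bond still elongated but the shorter of the two.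

On the energy, the blind forecast of 68.0 kcal/mol for the barrier in electronic energy above the minimum at the reactant end of the path came out 16.6 kcal/mol too low. For the forming bond, the blind forecast of 1.30 Å for N2-H7 at the transition state came out 0.13 Å too long, which counts as a hit. For the breaking bond, the forecast of 1.36 Å for C7-H7 came out 0.02 Å too short, which counts as a hit. At this level the path runs in one stage, and the saddle point has a single imaginary frequency of 1638i cm-1.

To sum up, the barrier is 84.6 kcal/mol in electronic energy, counted from the reactant, at B3LYP-D3(BJ)/def2-SVP in the gas phase. At the saddle point N2-H7 is 1.17 Å and C7-H7 is 1.38 Å.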